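Student: What happens in this step, and what margin do I keep on its barrier when I meet a further step of the same sort?

Tutor: Let us start from the drawing of the step: `C/C=[C:3](/N)[C:2](C)(O)[C-:8]=[NH2+:5]>>C/C=[C:3](N)\[C:8]([NH2:5])=[C:2](/C)O`.

A class here gathers steps in which the same bonds change; in this step a carbon-carbon bond forms, a carbon-carbon bond breaks, a carbon-carbon single bond becomes a double bond and a carbon-nitrogen double bond becomes a single bond; its fellow members are steps that start from one molecule, from a public data set, recomputed here.

For the class it counts which bonds change and which of them share an atom, nothing else in the molecule; no member has more than 9 non-hydrogen atoms.

Now look at the groups on the reacting atoms. C2 is a saturated carbon with four single bonds: to a methyl group, to a hydroxyl group, to C3 and to C8. C3 is an alkene carbon that carries an amino group and is doubly bonded to a carbon bearing a methyl group and a hydrogen. C8 bears no hydrogen; it is singly bonded to C2, doubly bonded to N5, and carries the formal negative charge. N5 has two hydrogens and the formal positive charge. In the step, C2-C3 breaks and C8-C3 forms, which passes the alkene carbon C3 from C2 to its neighbour C8. C8-C2 rises to a double bond and C8-N5 drops to a single bond. At the saddle point, three of the four labelled atoms form a ring and the fourth lies outside it. The product has lost both formal charges: C8 now bears an amino group, C3 and a double bond to C2, and C2 holds its methyl and hydroxyl groups on that double bond.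

The two barriers told here count from the minimum at the reactant end of the path; in this class one molecule passes through the saddle point; all at B3LYP-D3(BJ)/def2-SVP in the gas phase, the geometries and harmonic frequencies too.

A barrier with zero-point energy is the electronic barrier plus the change in the energy that vibrations retain at absolute zero.

This step's barrier is 26.8 kcal/mol in electronic energy and 24.6 kcal/mol with zero-point energy: a correction of -2.2 kcal/mol.

114 steps counted for the class: a median correction of -1.7 kcal/mol, four in five between -2.2 kcal/mol and -1.3 kcal/mol; this step's correction lies at the lower end of that range.

To estimate a further step of this class, take 1.7 kcal/mol off its electronic barrier and expect to be within 0.5 kcal/mol, as for at least four in five counted steps.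

What the median correction gives here, 25.1 kcal/mol, misses the computed 24.6 kcal/mol by 0.5 kcal/mol: inside the margin.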